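`C=[C:5]([C:2](N)=O)[NH:8][NH2:6]`

Bonds to track here: C2-H6, C2-C5, N6-H6 and N8-N6, all in `C=[C:5]([C:2](N)=O)[NH:8][NH2:6]>>N[CH:2]=O.[H]/[N:6]=[NH+:8]\[C-:5]=C`. The class of this step gathers steps that start from one molecule, drawn from a public data set and recomputed at one level, in each of which, as here, a carbon-hydrogen bond forms, a carbon-carbon bond breaks, a hydrogen-nitrogen bond breaks and a nitrogen-nitrogen single bond becomes a double bond. For the class it counts which bonds change and which of them share an atom, nothing else in the molecule; no member has more than 10 non-hydrogen atoms.

One molecule goes in: an acrylamide with a hydrazinyl group on C5. C5 is an alkene carbon with three partners: a terminal methylene through the double bond, the amide carbon C2, and the nitrogen N8. C2 bears the carbonyl oxygen and an amino group besides its link to C5, and it has no hydrogen as drawn. N8 bears one hydrogen and links on to N6, the end of the chain. N6 bears two hydrogens, H6 and an unlabelled one.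

Keep an eye on H6: it starts on N6 and ends on C2. C2-C5 breaks, C2-H6 forms, N6-H6 breaks, and N8-N6 rises to a double bond, all in the same step. The step gives two separate molecules. One is formamide, where C2 now bears the former H6 in place of C5. The other is a neutral open chain with two formal charges: N6 bears one hydrogen and a double bond to N8, N8 carries a formal plus charge, and C5, bonded to N8 and the methylene, carries a formal minus charge.

In this class one molecule passes through the saddle point; level, geometries and harmonic frequencies: B3LYP-D3(BJ)/def2-SVP, gas phase; both barriers count from the minimum at the reactant end of the path. To the electronic barrier is added the change in zero-point energy, the energy that a molecule's vibrations keep even at absolute zero. The electronic barrier of this step, 79.6 kcal/mol, becomes 74.7 kcal/mol with zero-point energy: the correction amounts to -4.9 kcal/mol. Counted over 51 of the class's steps, the correction has a median of -5.3 kcal/mol; the middle four fifths reach from -6.0 kcal/mol to -4.7 kcal/mol; the step told here lies inside that range. The rule to carry over: electronic barrier less 5.3 kcal/mol gives the barrier with zero-point energy, within 0.7 kcal/mol for at least four in five counted steps. What the median correction gives here, 74.3 kcal/mol, misses the computed 74.7 kcal/mol by 0.4 kcal/mol: inside the margin.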